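Bonds to make and break in `CC(C)(C(=O)C(F)(F)F)[C:2]#[CH:1].C[S:6][OH:8]>>CC(C)(C(=O)C(F)(F)F)/[CH:2]=[CH:1]/[S@@:6](C)=[O:8]`: C2-H8 and C1-S6 have to form, and O8-H8 has to break. I read the left side atom by atom. C1 is the terminal alkyne carbon and still carries its own hydrogen. C2 is the inner alkyne carbon. It is joined to a quaternary carbon that bears two methyl groups and a carbonyl group with the trifluoromethyl group on it. S6 carries a methyl group and O8, and O8 carries H8. On the right, H8 ends on C2 and S6 ends on C1. C2-C1 is drawn triple on the left and double on the right, and S6-O8 is drawn single on the left and double on the right. As drawn, from left to right, this step is a syn addition of a sulfenic acid to an alkyne over five centres, giving the vinyl sulfoxide.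

I work with one set of structures. The saddle point and the minima on both sides were optimised at B3LYP-D3(BJ)/def2-SVP. Every other level is a single point on those geometries. How high is the barrier at each level? How far does each level stand from the geometry's own?

I need the convention in place. The setting, unless another is named: electronic energy, B3LYP-D3(BJ)/def2-SVP, the gas phase, with a barrier measured from the separated molecules.

The saddle point itself carries a 6.4 kcal/mol barrier at B3LYP-D3(BJ)/def2-SVP in the gas phase, in electronic energy, above the separated molecules. Now the single points. I begin with a 12.8 kcal/mol barrier at B3LYP/def2-SVP//B3LYP-D3(BJ)/def2-SVP in the gas phase, in electronic energy, above the separated molecules. Then I take a 12.2 kcal/mol barrier at M06-2X/6-31G(d)//B3LYP-D3(BJ)/def2-SVP in the gas phase, in electronic energy, above the separated molecules. I finish on a 15.0 kcal/mol barrier at M06-2X/6-311+G(d,p)//B3LYP-D3(BJ)/def2-SVP in the gas phase, in electronic energy, above the separated molecules.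

What about the two ends of the step? The geometry's own level brings a -27.5 kcal/mol reaction energy at B3LYP-D3(BJ)/def2-SVP in the gas phase, in electronic energy, between the separate, relaxed molecules of the two sides. Next I note a -20.6 kcal/mol reaction energy at B3LYP/def2-SVP//B3LYP-D3(BJ)/def2-SVP in the gas phase, in electronic energy, between the separate, relaxed molecules of the two sides. Then comes a -27.1 kcal/mol reaction energy at M06-2X/6-31G(d)//B3LYP-D3(BJ)/def2-SVP in the gas phase, in electronic energy, between the separate, relaxed molecules of the two sides. I close this list with a -21.1 kcal/mol reaction energy at M06-2X/6-311+G(d,p)//B3LYP-D3(BJ)/def2-SVP in the gas phase, in electronic energy, between the separate, relaxed molecules of the two sides.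

Now I set the barriers against the geometry's own level, in the same order. At B3LYP-D3(BJ)/def2-SVP, in electronic energy, the D3(BJ) dispersion term lowers the barrier, counted from the separated molecules, by 6.4 kcal/mol. Next, with B3LYP-D3(BJ)/def2-SVP as the reference, M06-2X/6-31G(d)//B3LYP-D3(BJ)/def2-SVP gives a barrier, counted from the separated molecules, that is 5.8 kcal/mol higher, in electronic energy in the gas phase. And with B3LYP-D3(BJ)/def2-SVP as the reference, M06-2X/6-311+G(d,p)//B3LYP-D3(BJ)/def2-SVP gives a barrier, counted from the separated molecules, that is 8.6 kcal/mol higher, in electronic energy in the gas phase. Outside that comparison, ωB97M-V/def2-TZVP, which benchmarks usually find more accurate, gives this step a barrier of 12.6 kcal/mol and a reaction energy of -32.1 kcal/mol on the same geometries.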